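`C1CC1[C:9]#[N+:2][O-:8].[CH2:6]=[S:1]`

What stays the same in both reactions? I start there. The cyclopropyl partner `C1CC1[C:9]#[N+:2][O-:8]` is identical in both, with the ring on C9 and then N2 and O8 in a row. The other partner always brings a carbon-sulfur double bond, S1 to C6. I write out the parent case: `C1CC1[C:9]#[N+:2][O-:8].[CH2:6]=[S:1]>>C1CC1[C:9]1=[N:2][O:8][CH2:6][S:1]1`. C9-S1 forms and O8-C6 forms. The double bond S1-C6 drops to a single bond, and the triple bond C9-N2 drops to a double bond. C9, N2, O8, C6 and S1 close a ring of five atoms.

Now the one change. On C6, one hydrogen gives way to an oxazol-2-yl group: `[S:1]=[CH:6]c1ncco1`. I call the two reactions the hydrogen member and the oxazol-2-yl member. The group sits directly on a reacting atom. C6 is one end of the new bond O8-C6.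

Three questions, then. What happens to the barrier? Which new bond responds? What happens to the charges at the carbon-sulfur unit?

Energies first. Unless something else is named, an energy here is an electronic energy at ωB97M-V/def2-TZVP on geometries from B3LYP-D3(BJ)/def2-SVP in the gas phase and a barrier is counted from the separated molecules. In the calculation, from the hydrogen member to the oxazol-2-yl member the barrier in electronic energy above the separated molecules at ωB97M-V/def2-TZVP//B3LYP-D3(BJ)/def2-SVP in the gas phase goes up by 1.5 kcal/mol, from -0.3 kcal/mol to 1.2 kcal/mol.

Next I look at each transition state. By bond order is meant the Wiberg bond order in the IAO basis, by charge the IAO charge, at B3LYP-D3(BJ)/def2-SVP. The transition state is early in both members.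

The group stands on C6. I take O8-C6 now. The two members are about the same in the share of its change in bond order that O8-C6 has made and the charge on O8, all at the transition state.

I move to the sulfur end. How far has C9-S1 come? The share of its change in bond order that C9-S1 has made at the transition state of the hydrogen member, 23%, is smaller than that at the transition state of the oxazol-2-yl member, 31%. I hold the hydrogen member up against its own two new bonds. At the transition state of the hydrogen member, O8-C6 and C9-S1 are about equally far along.

Now the atoms of the old double bond, carbon and then sulfur. The charge on C6 at the transition state of the hydrogen member, -0.31 e, is more negative than that at the transition state of the oxazol-2-yl member, -0.23 e. The charge on S1 at the transition state of the hydrogen member, -0.09 e, is more negative than that at the transition state of the oxazol-2-yl member, 0.01 e.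

Where does each step end? The reaction energy in electronic energy between the separate, relaxed molecules of the two sides at ωB97M-V/def2-TZVP//B3LYP-D3(BJ)/def2-SVP in the gas phase for the oxazol-2-yl member, -44.5 kcal/mol, is higher than that for the hydrogen member, -51.2 kcal/mol.

I have one more pair of barriers to set down. In the same calculation, the barrier in electronic energy above the separated molecules at B3LYP-D3(BJ)/def2-SVP in the gas phase for the hydrogen member, -4.0 kcal/mol, is lower than that for the oxazol-2-yl member, -2.9 kcal/mol.

Which charge goes with the barrier in this pair?

In this pair the lower barrier in electronic energy above the separated molecules at ωB97M-V/def2-TZVP//B3LYP-D3(BJ)/def2-SVP in the gas phase goes with the more negative charge on S1 at the transition state.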